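Problem. Take the step `N#C[C@H:2]([OH:8])[CH2:7][OH:4]>>N#C[CH:2]=[O:8].[H][H].[O:4]=[CH2:7]`, in which one molecule gives three. How high is the barrier above the reactant, and where does the transition state lie between the two sides? The convention for the answer is this. The energies at B97-D3/def2-mSVP are electronic energies in the gas phase, each side as the set optimised it, the molecules of a side together as one complex: the energies and the saddle point come from the data set of Grambow, Pattanaik and Green, which checked that the motion of the imaginary mode fits the bonds that change and reports no path followed down from the saddle point. Ours, at B3LYP-D3(BJ)/def2-SVP on the set's geometries, are the bond orders (Wiberg, IAO basis), the IAO charges and any energy named at that level.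

Solution. What has to be known before anything else? Which bonds change. The drawn structures answer that. H4 sits on O4 and H8 sits on O8, and the two oxygen atoms are carried by the neighbouring carbons C7 and C2. O4-H4 breaks, O8-H8 breaks and C7-C2 breaks, while H4-H8 forms. O4-C7 rises to a double bond, and C2-O8 rises to a double bond. The reacting atoms H8, O8, C2, C7, O4 and H4 make a ring of six atoms at the transition state.

What would one say of the height from the structures alone? The forecaster reasoned that three sigma bonds are given up while only one strong sigma bond is won. It thought that the two new carbonyl pi bonds would repay only part of that loss, so the barrier should be very high. The forecaster argued that the cyano group on C2 would ease the climb somewhat. It expected the two hydrogens to stand only slightly further apart than in the hydrogen molecule. The forecaster pictured O4-H4 as substantially stretched but not severed.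

How high, then? The calculation gives a barrier of 71.2 kcal/mol above the reactant. On that height: the blind forecast of 66.0 kcal/mol for the barrier was 5.2 kcal/mol too low. What of the other side? The calculation gives a reaction energy that comes to 27.9 kcal/mol, and for the way back a reverse barrier of 43.2 kcal/mol above the products' complex.

How far apart are the ring atoms at the saddle point? The calculation places H4-H8 at 0.90 Å and O4-H4 at 1.36 Å and C7-C2 at 2.25 Å and O8-H8 at 1.33 Å at the transition state. On the new bond: the forecast of 0.98 Å for H4-H8 was 0.08 Å too long, which counts as a hit. On the hydroxyl bond at O4: the forecast of 1.33 Å for O4-H4 was 0.03 Å too short, which counts as a hit.

How far has each bond changed there? In bond order, H4-H8 has made 44% of its change in bond order, and O4-H4 has made 60% of its change in bond order. For the other two, C7-C2 has made 65% of its change in bond order, and O8-H8 has made 54% of its change in bond order. Over the set, the four forming and breaking bonds have made 56% of their change in bond order on average. The calculation also gives a synchronicity of 0.92 at the transition state.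

In short: a barrier of 71.2 kcal/mol above the reactant at B97-D3/def2-mSVP; a central transition state.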